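Read off the drawing, `C[N:2]=[C:1]=Nc1ccc(C#N)cc1.C[C:5](=[O:9])[OH:7]>>C[NH:2]/[C:1](=N/c1ccc(C#N)cc1)[O:9][C:5](C)=[O:7]` brings two molecules together. C1 stands between two nitrogens and is double-bonded to each. N2 carries a methyl group, and the other nitrogen carries a benzene ring with a cyano group at the opposite ring position. In the acid, C5 carries a methyl group, a double bond to O9 and a single bond to O7, and O7 carries H7.

Comparing the two sides settles which bonds change. N2-H7 and C1-O9 form, and O7-H7 breaks. N2-C1 drops to a single bond, O9-C5 drops to a single bond, and C5-O7 rises to a double bond. As drawn, from left to right, this step is an addition of a carboxylic acid to a carbodiimide over a ring of six, giving the O-acylisourea.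

How high is the barrier of this step? The answer needs a convention. Unless something else is named, an energy here is an electronic energy at ωB97M-V/def2-TZVP on geometries from B3LYP-D3(BJ)/def2-SVP in the gas phase and a barrier is counted from the separated molecules. For this saddle point the calculation gives a 9.4 kcal/mol barrier at ωB97M-V/def2-TZVP//B3LYP-D3(BJ)/def2-SVP in the gas phase, in electronic energy, above the separated molecules.

Does that number change with the starting point of the count? The two partners also form a complex, the minimum at the reactant end of the path. That minimum as zero yields an 18.2 kcal/mol barrier at ωB97M-V/def2-TZVP//B3LYP-D3(BJ)/def2-SVP in the gas phase, in electronic energy, above the complex of the two partners.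

How far apart do the two zeros lie at the level of the geometries? Counted from the complex of the two partners the barrier in electronic energy at B3LYP-D3(BJ)/def2-SVP in the gas phase is 12.9 kcal/mol higher than counted from the separated molecules. Keep basis-set superposition in mind: with a double-zeta basis, partners that sit close use each other's basis functions, so the complex and the saddle point both come out a few kcal/mol too low relative to the separated molecules.

What becomes of the barrier when the level of theory changes and the geometries stay as they are? On the geometries optimised at B3LYP-D3(BJ)/def2-SVP, the saddle point's and those of the minima on both sides, the barrier in electronic energy above the separated molecules in the gas phase comes to 2.1 kcal/mol at B3LYP-D3(BJ)/def2-SVP, 8.3 kcal/mol at B3LYP/6-31G(d), 3.6 kcal/mol at B3LYP-D3(BJ)/6-31G(d), 5.1 kcal/mol at ωB97X-D/def2-SVP and 9.4 kcal/mol at ωB97M-V/def2-TZVP.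

Three of these values can be set against the level of the geometries, one at a time. From B3LYP-D3(BJ)/def2-SVP to B3LYP/6-31G(d)//B3LYP-D3(BJ)/def2-SVP the barrier, counted from the separated molecules, rises by 6.2 kcal/mol; both barriers are in electronic energy in the gas phase. Next, from B3LYP-D3(BJ)/def2-SVP to B3LYP-D3(BJ)/6-31G(d)//B3LYP-D3(BJ)/def2-SVP the barrier, counted from the separated molecules, rises by 1.5 kcal/mol; both barriers are in electronic energy in the gas phase. Finally, from B3LYP-D3(BJ)/def2-SVP to ωB97X-D/def2-SVP//B3LYP-D3(BJ)/def2-SVP the barrier, counted from the separated molecules, rises by 3.0 kcal/mol; both barriers are in electronic energy in the gas phase.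

What does a continuum model do in place of the isolated molecules? The calculation covers two solvents, each with two models. At B3LYP-D3(BJ)/def2-SVP, in electronic energy, a conductor-like polarizable continuum model of acetonitrile in place of the gas phase raises the barrier, counted from the separated molecules, by 5.2 kcal/mol. Alongside it, at B3LYP-D3(BJ)/def2-SVP, in electronic energy, the SMD (solvation model based on density) continuum model of acetonitrile in place of the gas phase raises the barrier, counted from the separated molecules, by 5.8 kcal/mol. Turning to the second solvent, at B3LYP-D3(BJ)/def2-SVP, in electronic energy, a conductor-like polarizable continuum model of toluene in place of the gas phase raises the barrier, counted from the separated molecules, by 2.9 kcal/mol. Alongside that, at B3LYP-D3(BJ)/def2-SVP, in electronic energy, the SMD (solvation model based on density) continuum model of toluene in place of the gas phase raises the barrier, counted from the separated molecules, by 3.7 kcal/mol.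

Where does the step lead? The step shows a -9.5 kcal/mol reaction energy at B3LYP-D3(BJ)/def2-SVP in the gas phase, in electronic energy, between the minima at the two ends of the path. The step has a -11.5 kcal/mol reaction energy at ωB97M-V/def2-TZVP//B3LYP-D3(BJ)/def2-SVP in the gas phase, in electronic energy, between the minima at the two ends of the path.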